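Note to self, bonds first. In `C[Si:4](C)(C)[N:7]1C[C@H](CC#N)[C:1]1=[O:9]>>C[Si:4](C)(C)[O:9][C:1]1=[N:7]C[C@@H]1CC#N`, Si4-O9 has to form and Si4-N7 has to break. As drawn, from left to right, this step is a 1,3-shift of a silyl group from nitrogen to oxygen.

Reading the drawing: N7 is part of a four-membered ring with C1, a methylene carbon and the ring carbon that bears the cyanomethyl chain. Si4 carries three methyl groups on both sides of the arrow. N7 and O9 are both bonded to C1, so the silyl group moves between two atoms that share one neighbour. The ring stays four-membered in the product, but the bonding inside it is redrawn: N7-C1 rises to a double bond, and C1-O9 drops to a single bond.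

The saddle point and the minima on both sides were optimised at B3LYP-D3(BJ)/def2-SVP in gas phase. That is the geometry's own level. Every other level here is a single point on those structures. All three levels share one functional and differ in basis set.

So, the open questions. How high is the saddle point that carries Si4 from N7 to O9? What is the energy of the product side against the reactant side? And how far apart do the numbers lie from one basis set to the next?

For the energies, what follows is electronic energy at B3LYP-D3(BJ)/def2-SVP in the gas phase wherever nothing else is named, with each barrier counted from the reactant at its lowest located minimum. At the geometry's own level, the calculation finds a barrier in electronic energy above the reactant at its lowest located minimum at B3LYP-D3(BJ)/def2-SVP in the gas phase that comes to 39.8 kcal/mol. For the two sides of the arrow, it has a reaction energy in electronic energy between the separate, relaxed molecules of the two sides at B3LYP-D3(BJ)/def2-SVP in the gas phase that comes to 12.7 kcal/mol.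

Next basis set on my list. Here the computed climb is a barrier in electronic energy above the reactant at its lowest located minimum at B3LYP-D3(BJ)/6-31G(d)//B3LYP-D3(BJ)/def2-SVP in the gas phase that comes to 38.2 kcal/mol. The two sides of the arrow now stand apart by a reaction energy in electronic energy between the separate, relaxed molecules of the two sides at B3LYP-D3(BJ)/6-31G(d)//B3LYP-D3(BJ)/def2-SVP in the gas phase that comes to 10.9 kcal/mol. Going from B3LYP-D3(BJ)/def2-SVP to B3LYP-D3(BJ)/6-31G(d)//B3LYP-D3(BJ)/def2-SVP, in electronic energy in the gas phase, lowers the barrier, counted from the reactant at its lowest located minimum, by 1.6 kcal/mol.

Last stop on my list. The climb is now a barrier in electronic energy above the reactant at its lowest located minimum at B3LYP-D3(BJ)/def2-TZVP//B3LYP-D3(BJ)/def2-SVP in the gas phase that comes to 39.5 kcal/mol. Between the two sides, the calculation has a reaction energy in electronic energy between the separate, relaxed molecules of the two sides at B3LYP-D3(BJ)/def2-TZVP//B3LYP-D3(BJ)/def2-SVP in the gas phase that comes to 10.8 kcal/mol. Going from B3LYP-D3(BJ)/def2-SVP to B3LYP-D3(BJ)/def2-TZVP//B3LYP-D3(BJ)/def2-SVP, in electronic energy in the gas phase, moves the barrier, counted from the reactant at its lowest located minimum, by 0.3 kcal/mol, which counts as about the same.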